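`CN(C)[C@@H]1[C@@H](C#N)[C@@H:9]2[CH:6]=[CH:4][C@H:5]1[N:2]=[N:7]2`

Let us begin with the groups around the reacting atoms. An azo unit of N2 and N7 bridges C5 and C9, and each of those two carbons carries one hydrogen. Next to C5 stands the ring carbon that bears the dimethylamino group; next to C9 stands the ring carbon that bears the cyano group. The remaining neighbours of C5 and C9 are C4 and C6, and these two are joined by the ring's double bond. Here is the step as drawn: `CN(C)[C@@H]1[C@@H](C#N)[C@@H:9]2[CH:6]=[CH:4][C@H:5]1[N:2]=[N:7]2>>CN(C)[C@@H]1[C@@H](C#N)[CH:9]=[CH:6][CH:4]=[CH:5]1.[N:2]#[N:7]`.

As drawn, from left to right, this step is a retro-Diels-Alder loss of dinitrogen from the bicyclic adduct of an azine and an alkene.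

We can mark on the board what has to change. Two bonds break, C5-N2 and N7-C9. In the drawing C5-C4 and C9-C6 rise to double bonds, C6-C4 drops to a single bond, and N2-N7 rises to a triple bond.

What should these structures do? The forecaster reasoned that losing a very stable small molecule and gaining a conjugated diene would make the step strongly exothermic. The transition state should then come early. The bicyclic skeleton should hold the two carbon-nitrogen bonds nearly symmetric, and the azo group should act as a single unit, so the forecaster concluded that the path would run in one stage. The forecaster thought that the dimethylamino group would stabilize positive character at C5. The cyano group should disfavour that character at C9, so C5-N2 should change before N7-C9. The forecaster guessed a height for the barrier as well.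

Now we turn to the calculation, and two conventions go on the board. What follows is electronic energy at B3LYP-D3(BJ)/def2-SVP in the gas phase, with each barrier counted from the minimum at the reactant end of the path, wherever nothing else is named. The bond orders are of Wiberg's kind, in the IAO basis and the charges are IAO charges.

Where does the transition state lie? The transition state lies at 24% of the stretch of the path in which the bonds change.

How high is it? The calculation finds a barrier that comes to 8.9 kcal/mol in electronic energy above the minimum at the reactant end of the path at ωB97M-V/def2-TZVP//B3LYP-D3(BJ)/def2-SVP in the gas phase. The path itself carries a barrier that comes to 6.1 kcal/mol in electronic energy above the minimum at the reactant end of the path at B3LYP-D3(BJ)/def2-SVP in the gas phase. The blind forecast of 33.0 kcal/mol for the barrier in electronic energy above the minimum at the reactant end of the path at B3LYP-D3(BJ)/def2-SVP in the gas phase turned out 26.9 kcal/mol too high.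

As for its place, the blind forecast that the transition state would be early holds: early or late is judged here by the bond orders: on average the two breaking bonds have come 35% of their way at the transition state (early under 40%, late over 60%), which makes it early; the place on the way, in per cent of the stretch, is a second measure.

In what sequence do C5-N2 and N7-C9 change? The blind forecast that C5-N2 would change before N7-C9 along the path does not hold: along the path N7-C9 and C5-N2 change together. C5-N2 is half changed at 34% of the stretch of the path in which the bonds change, and N7-C9 is half changed at 33% of that stretch.

And the shape of the path? The blind forecast that the path would run in one stage holds: along the path the bonds change in one stage.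

Now we keep our eyes on C5 and C9, each with its nitrogen. 51% of the way along the stretch of the path in which the bonds change, the electronic energy at B3LYP-D3(BJ)/def2-SVP in the gas phase lies 4.0 kcal/mol below the minimum at the reactant end of the path; C5-N2 measures 2.07 Å (bond order 0.25), N7-C9 measures 2.10 Å (0.24).

Then we look at the same four atoms, C5, N2, N7 and C9. 99% of the way along that stretch, the energy lies at -25.5 kcal/mol; C5-N2 measures 2.51 Å (bond order 0.05), N7-C9 measures 2.57 Å (0.04). The point at 99% of that stretch is not the path's end: its energy stands 12.5 kcal/mol above the minimum at the product end of the path. The calculation gives a reaction energy of -38.0 kcal/mol in electronic energy between the minima at the two ends of the path at B3LYP-D3(BJ)/def2-SVP in the gas phase.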